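`[CH2:8]=[N+:3]=[N-:9].Fc1c(F)c(F)c(C[C:5]#[CH:4])c(F)c1F`

Two bonds have to be made, C8-C5 and N9-C4, in `[CH2:8]=[N+:3]=[N-:9].Fc1c(F)c(F)c(C[C:5]#[CH:4])c(F)c1F>>Fc1c(F)c(F)c(C[C:5]2=[CH:4][N:9]=[N:3][CH2:8]2)c(F)c1F`. Nothing is drawn as breaking outright. The step drawn here, read from left to right, is a 1,3-dipolar cycloaddition of a diazo compound to an alkyne.

I start with one partner, `[CH2:8]=[N+:3]=[N-:9]`. Its chain runs C8, N3, N9. C8 is the carbon end and carries two hydrogens. N3 is the central nitrogen and carries the formal plus charge. N9 is the terminal nitrogen and carries the formal minus charge.

The other partner is `[CH:4]#[C:5]Cc1c(F)c(F)c(F)c(F)c1F`. C4 is the terminal alkyne carbon and carries one hydrogen. C5 is the inner alkyne carbon. A methylene group ties C5 to the pentafluorophenyl ring. That ring is the same on both sides of the arrow, with all five fluorines in place.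

Now the connections. C8 has to reach C5. N9 has to reach C4. Each end of the chain takes one new partner, and each alkyne carbon takes one new partner. The result is `Fc1c(F)c(F)c(C[C:5]2=[CH:4][N:9]=[N:3][CH2:8]2)c(F)c1F`, with a five-membered ring of C5, C4, N9, N3 and C8.

I check the rest of the drawing. C8-N3 is double on the left, and it drops to a single bond. C5-C4 is drawn triple on the left and double on the right. The product is drawn with no formal charges on N3 and N9. C4 keeps its hydrogen and C8 keeps both of its hydrogens, so no hydrogen moves.

That settles the structures. I turn to the calculation. What follows is electronic energy at B3LYP-D3(BJ)/def2-SVP in the gas phase, with each barrier counted from the complex of the two partners, wherever nothing else is named. Charges are IAO charges and bond orders are Wiberg bond orders in the IAO basis. The path runs in one stage.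

Where on this path is the transition state? The transition state lies at 31% of the stretch of the path in which the bonds change.

How high does it stand? In the calculation the climb comes out as an 18.0 kcal/mol barrier above the complex of the two partners, in electronic energy at B3LYP-D3(BJ)/def2-SVP in the gas phase. Beside it stands a 19.3 kcal/mol barrier above the complex of the two partners, in electronic energy at ωB97M-V/def2-TZVP//B3LYP-D3(BJ)/def2-SVP in the gas phase.

How far have the two forming bonds come at that point? Early or late is judged here by the bond orders: on average the two forming bonds have come 27% of their way at the transition state (early under 40%, late over 60%), which makes it early; the place on the way, in per cent of the stretch, is a second measure.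

How long are C8-C5 and N9-C4 beyond the transition state? 51% into the stretch of the path in which the bonds change, the electronic energy at B3LYP-D3(BJ)/def2-SVP in the gas phase stands at 9.8 kcal/mol above the complex of the two partners; C8-C5 is 1.97 Å long (bond order 0.64), N9-C4 is 2.14 Å long (0.53).

I stay with C8-C5 and N9-C4. 98% into that stretch the energy stands at -40.0 kcal/mol; C8-C5 is 1.52 Å long (bond order 1.00), N9-C4 is 1.57 Å long (1.01).

The path goes on beyond the point at 98% of that stretch: the energy there is still 10.7 kcal/mol above the minimum at the product end of the path. The calculation assigns the whole step a -50.7 kcal/mol reaction energy between the minima at the two ends of the path, in electronic energy at B3LYP-D3(BJ)/def2-SVP in the gas phase.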